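Look at the groups around the reacting atoms in `N(c1[c:6]c(c(cc1C(C)C)Oc1ccc(C(F)(F)F)cc1)C)(C(=O)c1c2ccccn2nc1O)C[CH:5]=[CH2:1]>>C(N1C[C@H:5]([c:6]2c(c(cc(c21)C(C)C)Oc1ccc(C(F)(F)F)cc1)C)[CH2:1])(c1c(nn2c1cccc2)O)=O`. C6 carries the radical on the arene, and its two ring neighbours bear the methyl group and the amide nitrogen. C5 is the inner alkene carbon of the allyl group on that nitrogen, and C1 is the terminal methylene carbon. The drawing shows an attack of an aryl radical on an allyl group that makes a five-membered ring. Which bonds change? The new bond C5-C6 forms, C1-C5 becomes single, and C1 carries the radical in the product.

What should you expect from these structures? The forecaster reasoned that an aryl radical would add to an unactivated alkene with little intrinsic resistance. It reasoned that the main costs would be bringing the allyl arm over the ring and closing the five-membered ring. The forecaster thought that the twisted tertiary amide would hold the arm near C6. Freezing the rotors of the arm should add to the free energy barrier. The forecaster judged that swapping a reactive aryl radical for an ordinary alkyl radical should make the step strongly exergonic. It concluded that the transition state should be early, with a long forming bond, somewhat shortened by the tether.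

So how long is the forming bond? The optimised structure has C5-C6 at 2.27 Å at the saddle, beside a C1-C5 separation of 1.35 Å at the saddle point. Compare the reactant, with a C1-C5 length of 1.32 Å at the path's start. The product has C5-C6 of length 1.53 Å at the product end, beside a C1-C5 separation of 1.48 Å in the path's last minimum. The blind forecast of 2.29 Å for C5-C6 in the transition state turned out 0.02 Å too long.

How large is the barrier? Behind the coordinates and energies stands OrbMol v2 (a neural network potential). Gas-phase free energy (Grimme's treatment of low modes, 1 atm and 298 K) is meant, measured from the path's first minimum. The computation shows a 3.6 kcal/mol barrier. The blind guess of 7.5 kcal/mol for the barrier lay 3.9 kcal/mol too high. And where does the step finish? For the step as a whole, the calculation reports a reaction energy of -30.8 kcal/mol, from one end of the path to the other. The path was traced from one starting conformer. The potential imitates ωB97M-V with def2-TZVPD.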